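Start with what sits on the reacting atoms. In `C[C:2]#[N+:8][O-:9]` the carbon C2 carries a methyl group and is triply bonded to N8, which bears a formal positive charge; O9 on the other side of N8 bears the negative one. In `CN(C)/[CH:7]=[CH:4]/C=O` the alkene carbon C7 carries the dimethylamino group, and its neighbour C4 carries the aldehyde group. The two substituents stand trans across the double bond as drawn.

The product `CN(C)[C@@H:7]1[O:9][N:8]=[C:2](C)[C@H:4]1C=O` is a five-membered ring holding one oxygen and one nitrogen. Reading the drawings against each other, C2-C4 forms and O9-C7 forms. The bond C2-N8 drops to a double bond, and C4-C7 drops to a single bond. So the methyl-bearing carbon ends up next to the aldehyde-bearing carbon, and the oxygen ends up on the carbon that holds the amine. In the whole scheme: `C[C:2]#[N+:8][O-:9].CN(C)/[CH:7]=[CH:4]/C=O>>CN(C)[C@@H:7]1[O:9][N:8]=[C:2](C)[C@H:4]1C=O`.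

That leaves the questions a drawing cannot settle. How high is the climb? Where on the way does the top lie? Do the two new bonds close as a pair, or one after the other?

Two conventions are needed for what comes next. For the energies, barriers are counted from the complex of the two partners; unless something else is named they are given in electronic energy, in the gas phase, at B3LYP-D3(BJ)/def2-SVP. For the bonds, bond orders are Wiberg bond orders in the IAO basis.

Now walk along the path from the reactant end, keeping an eye on the two gaps that have to close, carbon to carbon and oxygen to carbon. Look at how wide each gap is on the way up: at 25% of the stretch of the path in which the bonds change the electronic energy at B3LYP-D3(BJ)/def2-SVP in the gas phase is 17.1 kcal/mol above the complex of the two partners, with C2-C4 at 2.20 Å (bond order 0.25), O9-C7 at 2.44 Å (0.14).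

Where is the top from here? In the calculation, the transition state comes at 31% of the stretch of the path in which the bonds change. The reacting atoms there form a ring of five atoms, with the aldehyde's carbonyl group s-trans to the reacting C4-C7 double bond. The height of the saddle point comes out as a 17.5 kcal/mol barrier in electronic energy above the complex of the two partners at B3LYP-D3(BJ)/def2-SVP in the gas phase. A single-point check on the same geometry returns an 18.8 kcal/mol barrier in electronic energy above the complex of the two partners at ωB97M-V/def2-TZVP//B3LYP-D3(BJ)/def2-SVP in the gas phase.

Beyond the top, the thing to watch is again the pair of new bonds, now close to the ring as drawn in the product. At the product end of the stretch the ring looks like this: at 96% of the stretch of the path in which the bonds change the electronic energy at B3LYP-D3(BJ)/def2-SVP in the gas phase is 12.1 kcal/mol below the complex of the two partners, with C2-C4 at 1.54 Å (bond order 0.94), O9-C7 at 1.64 Å (0.74).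

That leaves the question of sequence for the two ring-closing bonds. Followed over the whole stretch, along the path C2-C4 changes before O9-C7.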